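`C[C:6]#[N+:5][CH2-:9].C[C:2](C)=[CH:1]OC(F)(F)F`

C6 carries a methyl group and a triple bond to N5, and N5 carries the methylene end C9. N5 bears the positive formal charge and C9 the negative one. In the other partner, C2 bears two methyl groups, while C1 bears one hydrogen and the trifluoromethoxy group. The reaction as drawn is `C[C:6]#[N+:5][CH2-:9].C[C:2](C)=[CH:1]OC(F)(F)F>>C[C:6]1=[N:5][CH2:9][C:2](C)(C)[C@@H:1]1OC(F)(F)F`.

As drawn, from left to right, this step is a 1,3-dipolar cycloaddition of a nitrile ylide to an alkene.

The bonds C6-C1 and C9-C2 form, C6-N5 drops from a triple to a double bond, and C1-C2 drops to a single bond. The product `CC1=NCC(C)(C)[C@@H]1OC(F)(F)F` holds a five-membered ring.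

What would one expect from these structures? The forecaster reasoned that the electron-rich alkene would give a weaker orbital match than an acceptor-substituted alkene. It reasoned that the trifluoromethoxy group would withdraw electron density only in part. The forecaster expected C9-C2 to form with difficulty, since C2 would become a quaternary centre. The forecaster judged that the trifluoromethoxy group would also hinder the approach of C6. The forecaster concluded that the barrier should stand above those of activated alkenes. For the energy of the whole step, the forecaster reasoned that two pi bonds would be traded for two new carbon-carbon sigma bonds. The forecaster expected the substituents to trim that gain without erasing it.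

How high is the barrier? Here the level is ωB97M-V/def2-TZVP//B3LYP-D3(BJ)/def2-SVP in the gas phase, energies are told in electronic energy and a barrier is measured from the separated molecules, save where something else is named. The calculation gives a 9.6 kcal/mol barrier in electronic energy above the separated molecules at ωB97M-V/def2-TZVP//B3LYP-D3(BJ)/def2-SVP in the gas phase. The blind forecast of 13.0 kcal/mol for the barrier in electronic energy above the separated molecules at ωB97M-V/def2-TZVP//B3LYP-D3(BJ)/def2-SVP in the gas phase was 3.4 kcal/mol too high.

What happens when the kind of energy changes? Zero-point energy brings a 10.4 kcal/mol barrier in electronic energy with zero-point energy above the separated molecules at ωB97M-V/def2-TZVP//B3LYP-D3(BJ)/def2-SVP in the gas phase. Enthalpy brings a 10.0 kcal/mol barrier in enthalpy above the separated molecules at ωB97M-V/def2-TZVP//B3LYP-D3(BJ)/def2-SVP in the gas phase. Free energy brings a 23.1 kcal/mol barrier in free energy (harmonic, 1 atm) above the separated molecules at ωB97M-V/def2-TZVP//B3LYP-D3(BJ)/def2-SVP in the gas phase. The low modes get their own treatment in a 23.6 kcal/mol barrier in free energy (low modes after Grimme, 1 atm) above the separated molecules at ωB97M-V/def2-TZVP//B3LYP-D3(BJ)/def2-SVP in the gas phase. The standard state of a free energy for dissolved molecules is the fixed concentration to which every species is referred. On that footing the harmonic treatment gives a 21.2 kcal/mol barrier in free energy (harmonic, 1 M) above the separated molecules at ωB97M-V/def2-TZVP//B3LYP-D3(BJ)/def2-SVP in the gas phase. The low-mode treatment on the same footing gives a 21.7 kcal/mol barrier in free energy (low modes after Grimme, 1 M) above the separated molecules at ωB97M-V/def2-TZVP//B3LYP-D3(BJ)/def2-SVP in the gas phase.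

What does the level of theory do? One set of structures, the saddle point and the minima on both sides as optimised at B3LYP-D3(BJ)/def2-SVP, gives a barrier in electronic energy above the separated molecules in the gas phase of 6.6 kcal/mol at B3LYP-D3(BJ)/def2-SVP, 13.6 kcal/mol at B3LYP/6-31G(d), 6.7 kcal/mol at M06-2X/6-31G(d), 5.9 kcal/mol at PBE0-D3(BJ)/def2-SVP and 9.6 kcal/mol at ωB97M-V/def2-TZVP. Taking the levels one by one, from B3LYP-D3(BJ)/def2-SVP to B3LYP/6-31G(d)//B3LYP-D3(BJ)/def2-SVP the barrier, counted from the separated molecules, rises by 7.0 kcal/mol; both barriers are in electronic energy in the gas phase. Next, from B3LYP-D3(BJ)/def2-SVP to M06-2X/6-31G(d)//B3LYP-D3(BJ)/def2-SVP the barrier, counted from the separated molecules, moves by 0.1 kcal/mol: the two values count as about the same; both barriers are in electronic energy in the gas phase. Finally, from B3LYP-D3(BJ)/def2-SVP to PBE0-D3(BJ)/def2-SVP//B3LYP-D3(BJ)/def2-SVP the barrier, counted from the separated molecules, moves by 0.7 kcal/mol: the two values count as about the same; both barriers are in electronic energy in the gas phase.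

And a continuum around the molecules? First, going from the gas phase to a conductor-like polarizable continuum model of acetonitrile at B3LYP-D3(BJ)/def2-SVP, in electronic energy, raises the barrier, counted from the separated molecules, by 1.8 kcal/mol. Second, going from the gas phase to the SMD (solvation model based on density) continuum model of acetonitrile at B3LYP-D3(BJ)/def2-SVP, in electronic energy, raises the barrier, counted from the separated molecules, by 2.1 kcal/mol. Third, going from the gas phase to a conductor-like polarizable continuum model of toluene at B3LYP-D3(BJ)/def2-SVP, in electronic energy, moves the barrier, counted from the separated molecules, by 1.0 kcal/mol: the two values count as about the same. Fourth, going from the gas phase to the SMD (solvation model based on density) continuum model of toluene at B3LYP-D3(BJ)/def2-SVP, in electronic energy, raises the barrier, counted from the separated molecules, by 1.4 kcal/mol.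

Where does the step lead? The path ends with a reaction energy of -72.0 kcal/mol in electronic energy between the minima at the two ends of the path at ωB97M-V/def2-TZVP//B3LYP-D3(BJ)/def2-SVP in the gas phase. The geometry's own level has a reaction energy of -63.0 kcal/mol in electronic energy between the minima at the two ends of the path at B3LYP-D3(BJ)/def2-SVP in the gas phase. The relaxed molecules show a reaction energy of -76.8 kcal/mol in electronic energy between the separate, relaxed molecules of the two sides at ωB97M-V/def2-TZVP//B3LYP-D3(BJ)/def2-SVP in the gas phase. The blind forecast of -50.0 kcal/mol for the reaction energy in electronic energy between the separate, relaxed molecules of the two sides at ωB97M-V/def2-TZVP//B3LYP-D3(BJ)/def2-SVP in the gas phase was 26.8 kcal/mol too high.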